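Start with what the forecaster had in front of it: the two structures, the bonds that change, the level, the medium and the question asked. What could it not see? Any number from the calculation. You are in the same position now, so look at the step as drawn: `Clc1ccc([CH:5]=[N+:1]=[N-:6])cc1.FC(F)(F)OC[C:2]#[CH:3]>>FC(F)(F)OC[C:2]1=[CH:3][C@H:5](c2ccc(Cl)cc2)[N:1]=[N:6]1`.

The step drawn here, read from left to right, is a 1,3-dipolar cycloaddition of a diazo compound to an alkyne.

Partner A is `[N-:6]=[N+:1]=[CH:5]c1ccc(Cl)cc1`, which bears N1, C5 and N6, and partner B is `[CH:3]#[C:2]COC(F)(F)F`, which bears C2 and C3. Read the labels with care. N1 stands between C5 and N6, and C5 carries a hydrogen and the chlorinated aryl ring. C3 is the terminal alkyne carbon with its hydrogen, and C2 carries the side chain that ends in the trifluoromethoxy group. Two bonds form, C5-C3 and N6-C2, and the product holds a ring of five atoms. C5-N1 drops to a single bond, and C3-C2 is drawn triple on the left and double on the right.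

So what would you say from these structures alone? The forecaster reasoned that C5 would be the nucleophilic end of the dipole. It expected C5 to open the bonding at C3. It reasoned that N6 would lag at C2, which should leave N6-C2 the longer of the two contacts at the transition state. The forecaster guessed a separate distance for each contact. Both distances should stay well beyond their final values, and the alkyne should be only modestly bent; the forecaster concluded that the transition state would be early.

The forecaster expected the barrier to come from bringing two molecules together and from bending the linear diazo unit and the alkyne. The aryl group should steady the dipole and raise the barrier slightly, while the side chain on C2 should make the alkyne a somewhat better acceptor. It guessed a single figure for that barrier.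

Now open the calculation and take the geometry. The saddle point carries a single imaginary frequency of 438i cm-1, and the path runs in one stage. What about the carbon-carbon contact? The optimised structure has C5-C3 measuring 2.21 Å at the transition state. The forecast of 2.20 Å for C5-C3 proved 0.01 Å too short, which counts as a hit.

Turn to the nitrogen-carbon contact, where you find N6-C2 measuring 2.35 Å. The forecast of 2.55 Å for N6-C2 proved 0.20 Å too long. For comparison, the finished ring has C5-C3 measuring 1.50 Å at the product end of the path and N6-C2 measuring 1.43 Å.

How far have these bonds come? A second measure comes in here, and the bond orders are of Wiberg's kind, in the IAO basis and the charges are IAO charges, at B3LYP-D3(BJ)/def2-SVP. The saddle point has a C5-C3 bond order of 0.31 at the transition state and an N6-C2 bond order of 0.23. Inside the partners you read a C5-N1 bond order of 1.26, a C3-C2 bond order of 2.55 and an N6-N1 bond order of 2.29. Put the forming bonds on a scale from start to finish: C5-C3 has made 31% of its change in bond order, and N6-C2 has made 21% of its change in bond order. The two forming bonds have made 26% of their change in bond order on average. The blind forecast that the transition state would be early holds: this is an early transition state.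

Which way does electron density move? Partner A has given up 0.11 e of charge at the transition state, and partner B has taken up 0.11 e of charge at the transition state. And the frontier orbitals? The gap from the HOMO of partner B to the LUMO of partner A at B3LYP-D3(BJ)/def2-SVP, 6.1 eV, is larger than the gap from the HOMO of partner A to the LUMO of partner B at B3LYP-D3(BJ)/def2-SVP, 5.7 eV.

Now you can ask about energies. The level is ωB97M-V/def2-TZVP//B3LYP-D3(BJ)/def2-SVP in the gas phase, the energies are given in free energy (harmonic, 1 M) and a barrier is counted from the separated molecules, unless something else is named. What does the bending cost, and what comes back once the partners touch? Split the climb into its parts: the 16.6 kcal/mol of electronic energy to distort partner A, the 8.2 kcal/mol of electronic energy to distort partner B and the electronic interaction energy of -14.9 kcal/mol between them add up to the barrier of 9.9 kcal/mol in electronic energy above the separated molecules at B3LYP-D3(BJ)/def2-SVP in the gas phase. Across the whole step you get a -40.0 kcal/mol reaction energy between the separate, relaxed molecules of the two sides, in free energy (harmonic, 1 M) at ωB97M-V/def2-TZVP//B3LYP-D3(BJ)/def2-SVP in the gas phase.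

That leaves the height of the step itself. For this climb the calculation gives a 23.9 kcal/mol barrier above the separated molecules, in free energy (harmonic, 1 M) at ωB97M-V/def2-TZVP//B3LYP-D3(BJ)/def2-SVP in the gas phase. The blind forecast of 22.0 kcal/mol for the barrier in free energy (harmonic, 1 M) above the separated molecules at ωB97M-V/def2-TZVP//B3LYP-D3(BJ)/def2-SVP in the gas phase proved 1.9 kcal/mol too low, which counts as a hit.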